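How far does the barrier of this step differ from one level of theory to the next?

Start with the drawing, `COC(=O)[C:3](C#N)=[N+:1]=[N-:6].CC[C:5](C)=[S:2]>>CC[C@:5]1(C)[N:6]=[N:1][C@:3](C#N)(C(=O)OC)[S:2]1`. C3 carries an ester group and a cyano group, and it is double-bonded to N1, with N6 at the end of the chain. C5 carries a methyl group and an ethyl group, and it is double-bonded to S2. In the product, C3-S2 and N6-C5 are the two new bonds, and C3-N1 and S2-C5 each drop to a single bond. C5, N6, N1, C3 and S2 make up a five-membered ring as drawn.

The step drawn here, read from left to right, is a 1,3-dipolar cycloaddition of a diazo compound to a thiocarbonyl group.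

The saddle point and the minima on both sides were optimised at B3LYP-D3(BJ)/def2-SVP, and every other level here is a single point on those geometries. At the saddle point the reacting atoms form a ring of five atoms, and the arrangement is s-cis: the non-reacting carbonyl group on C3 has its oxygen on the same side of its bond to C3 as the double bond C3-N1.

How high is the barrier, what is the reaction energy, and what becomes of both numbers at each other level? As for the conventions, the level is B3LYP-D3(BJ)/def2-SVP in the gas phase and the energies are given in electronic energy, unless something else is named; a barrier is counted from the separated molecules. The two molecules have to pass a 7.7 kcal/mol barrier in electronic energy above the separated molecules at B3LYP-D3(BJ)/def2-SVP in the gas phase. For the step as a whole, the calculation gives a reaction energy in electronic energy between the separate, relaxed molecules of the two sides at B3LYP-D3(BJ)/def2-SVP in the gas phase that comes to -18.3 kcal/mol.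

Now keep the functional and change only the basis set. This single point shows a 12.1 kcal/mol barrier in electronic energy above the separated molecules at B3LYP-D3(BJ)/def2-TZVP//B3LYP-D3(BJ)/def2-SVP in the gas phase. The two ends of the step are separated by a reaction energy in electronic energy between the separate, relaxed molecules of the two sides at B3LYP-D3(BJ)/def2-TZVP//B3LYP-D3(BJ)/def2-SVP in the gas phase that comes to -13.9 kcal/mol. Set against B3LYP-D3(BJ)/def2-SVP, B3LYP-D3(BJ)/def2-TZVP//B3LYP-D3(BJ)/def2-SVP raises the barrier, counted from the separated molecules, by 4.4 kcal/mol, both in electronic energy in the gas phase.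

Then comes the third level of this family, with a 17.7 kcal/mol barrier in electronic energy above the separated molecules at B3LYP/6-31G(d)//B3LYP-D3(BJ)/def2-SVP in the gas phase. Its figure for the whole step is a reaction energy in electronic energy between the separate, relaxed molecules of the two sides at B3LYP/6-31G(d)//B3LYP-D3(BJ)/def2-SVP in the gas phase that comes to -10.1 kcal/mol. Set against B3LYP-D3(BJ)/def2-SVP, B3LYP/6-31G(d)//B3LYP-D3(BJ)/def2-SVP raises the barrier, counted from the separated molecules, by 10.0 kcal/mol, both in electronic energy in the gas phase.

Turn now to a different functional. The step here has an 11.1 kcal/mol barrier in electronic energy above the separated molecules at PBE0-D3(BJ)/def2-TZVP//B3LYP-D3(BJ)/def2-SVP in the gas phase. Beside it stands a reaction energy in electronic energy between the separate, relaxed molecules of the two sides at PBE0-D3(BJ)/def2-TZVP//B3LYP-D3(BJ)/def2-SVP in the gas phase that comes to -21.7 kcal/mol. Set against B3LYP-D3(BJ)/def2-SVP, PBE0-D3(BJ)/def2-TZVP//B3LYP-D3(BJ)/def2-SVP raises the barrier, counted from the separated molecules, by 3.4 kcal/mol, both in electronic energy in the gas phase.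

Another functional and another basis set follow. On these geometries we find a 12.6 kcal/mol barrier in electronic energy above the separated molecules at M06-2X/6-311+G(d,p)//B3LYP-D3(BJ)/def2-SVP in the gas phase. The whole step comes out as a reaction energy in electronic energy between the separate, relaxed molecules of the two sides at M06-2X/6-311+G(d,p)//B3LYP-D3(BJ)/def2-SVP in the gas phase that comes to -21.8 kcal/mol. Set against B3LYP-D3(BJ)/def2-SVP, M06-2X/6-311+G(d,p)//B3LYP-D3(BJ)/def2-SVP raises the barrier, counted from the separated molecules, by 4.9 kcal/mol, both in electronic energy in the gas phase.

One level remains. It brings a 15.0 kcal/mol barrier in electronic energy above the separated molecules at ωB97X-D/6-311+G(d,p)//B3LYP-D3(BJ)/def2-SVP in the gas phase. With it goes a reaction energy in electronic energy between the separate, relaxed molecules of the two sides at ωB97X-D/6-311+G(d,p)//B3LYP-D3(BJ)/def2-SVP in the gas phase that comes to -20.3 kcal/mol. Set against B3LYP-D3(BJ)/def2-SVP, ωB97X-D/6-311+G(d,p)//B3LYP-D3(BJ)/def2-SVP raises the barrier, counted from the separated molecules, by 7.3 kcal/mol, both in electronic energy in the gas phase.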